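Exam question: trace the reaction `[CH2:4]=[N+:3]=[N-:9].C[C:1]#[C:7]c1cccc([N+](=O)[O-])c1>>C[C:1]1=[C:7](c2cccc([N+](=O)[O-])c2)[N:9]=[N:3][CH2:4]1` along its path, from the reactant end to the product end, and name the barrier.

At the reactant end stand two partners, the diazo compound `[CH2:4]=[N+:3]=[N-:9]` and the alkyne `C[C:1]#[C:7]c1cccc([N+](=O)[O-])c1`. In the diazo compound, C4 is a methylene carbon doubly bonded to N3, and N3, with a formal positive charge, is doubly bonded to the terminal N9, which bears a formal negative charge. In the alkyne, C1 carries a methyl group, C7 carries a nitrophenyl ring, and a triple bond joins C1 to C7. As drawn, from left to right, this step is a 1,3-dipolar cycloaddition of a diazo compound to an alkyne.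

The drawn product `C[C:1]1=[C:7](c2cccc([N+](=O)[O-])c2)[N:9]=[N:3][CH2:4]1` holds a ring of five atoms: C1, C7, N9, N3 and C4. Two bonds form, C4-C1 and N9-C7. Each joins one end of the chain C4, N3, N9 to one of the two alkyne carbons, and N3 gains no new partner. C4-N3 drops to a single bond, and C1-C7 drops to a double bond. On the right side of the drawing, N9 and N3 are joined by a double bond, C4 is a methylene carbon inside the ring, C1 still carries the methyl group, and C7 still carries the nitrophenyl ring.

The account now turns to the calculation. Unless something else is named, an energy here is an electronic energy at B3LYP-D3(BJ)/def2-SVP in the gas phase and a barrier is counted from the complex of the two partners. The bond orders are of Wiberg's kind, in the IAO basis.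

The atom pairs to watch along the path are C4 with C1 and N9 with C7. Once 25% of the stretch of the path in which the bonds change lies behind, the electronic energy at B3LYP-D3(BJ)/def2-SVP in the gas phase has come to 18.7 kcal/mol above the complex of the two partners; C4-C1 measures 2.21 Å (bond order 0.29), N9-C7 measures 2.51 Å (0.16).

Where does the transition state lie? The transition state is reached at 28% of the stretch of the path in which the bonds change.

How high does that saddle point stand? The calculation finds a barrier that comes to 18.8 kcal/mol above the complex of the two partners, in electronic energy at B3LYP-D3(BJ)/def2-SVP in the gas phase. Beside it stands a barrier that comes to 21.3 kcal/mol above the complex of the two partners, in electronic energy at ωB97M-V/def2-TZVP//B3LYP-D3(BJ)/def2-SVP in the gas phase.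

Which of the two new bonds has come further at the transition state? C4-C1 is further along than N9-C7 at the transition state.

And how far have the two forming bonds come by then? The two forming bonds have made 26% of their change in bond order at the transition state, on average: by that measure (under 40% early, over 60% late) it is early; where it lies on the way, in per cent of the stretch, is another measure.

Do C4-C1 and N9-C7 change together or one after the other? Along the path C4-C1 changes before N9-C7. C4-C1 has made half of its change by 37% of the stretch of the path in which the bonds change, and N9-C7 has made half of its change by 61% of that stretch. The path has a single stage.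

Return now to C4-C1 and N9-C7. Once 97% of the stretch of the path in which the bonds change lies behind, the electronic energy at B3LYP-D3(BJ)/def2-SVP in the gas phase has come to 31.8 kcal/mol below the complex of the two partners; C4-C1 measures 1.51 Å (bond order 1.00), N9-C7 measures 1.59 Å (0.95).

From the point at 97% of that stretch the energy has 16.3 kcal/mol yet to fall to the minimum at the product end of the path. In the calculation the step has a -48.1 kcal/mol reaction energy between the minima at the two ends of the path, in electronic energy at B3LYP-D3(BJ)/def2-SVP in the gas phase.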